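Which bonds have to be made, and which have to change, when `[CH:8]#[N+:5][NH-:1].C[Si](C)(C)O[CH:7]=[CH2:9]>>C[Si](C)(C)O[C@H:7]1[CH:8]=[N:5][NH:1][CH2:9]1` runs from left to right?

The step drawn here, read from left to right, is a 1,3-dipolar cycloaddition of a nitrile imine to an alkene.

Two bonds have to be made: C8-C7 and N1-C9. No bond breaks as drawn. Two multiple bonds change instead: C8-N5 drops to a double bond, and C7-C9 drops to a single bond.

Now take the molecules one at a time. The molecule `[CH:8]#[N+:5][NH-:1]` is a chain of three atoms: C8, N5 and N1. C8 bears one hydrogen and is triple-bonded to N5. N5 carries a formal positive charge and is joined by a single bond to N1. N1 bears one hydrogen and a formal negative charge.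

The other molecule, `[CH2:9]=[CH:7]O[Si](C)(C)C`, is a vinyl ether. C7 and C9 share the double bond. C9 is a methylene end, and C7 bears one hydrogen and an oxygen. That oxygen links C7 to the trimethylsilyl group, a silicon atom with three methyl groups. The oxygen and the trimethylsilyl group stand on C7 on both sides of the arrow.

Next, see how the ends pair up. The two ends of the three-atom chain join the two ends of the double bond. C8 joins C7, the carbon with the oxygen, and N1 joins C9, the methylene end. N5 stands in the middle of the chain and gains no new partner.

The product, `C[Si](C)(C)O[C@H:7]1[CH:8]=[N:5][NH:1][CH2:9]1`, is a five-membered ring of C7, C8, N5, N1 and C9, and it carries no formal charges. C7 is now a stereocentre, drawn as one configuration, and it bears the oxygen and one hydrogen.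

Both barriers count from the separated molecules, at B3LYP-D3(BJ)/def2-SVP, with geometries and harmonic frequencies of that level, as ideal gases at 298.15 K and 1 atm each; in this class two molecules meet at the saddle point. From electronic to Gibbs free energy a barrier adds three changes: zero-point energy, thermal enthalpy, and entropy times minus the temperature. The barrier goes from 6.9 kcal/mol in electronic energy to 20.5 kcal/mol in free energy: by +13.6 kcal/mol. Two molecules become one unit at the saddle point, so free motion turns into vibration: the entropy term alone comes to +13.0 kcal/mol. In the 176 reactions counted for this class the median correction is +13.2 kcal/mol, four in five from +12.5 kcal/mol to +14.3 kcal/mol; here it lies inside that range. Among these reactions a correction of +13.2 kcal/mol brought the electronic barrier to the one in free energy, within a margin of 1.1 kcal/mol, in at least four cases in five. Here: 20.1 kcal/mol by the sum, 20.5 kcal/mol by the calculation: 0.4 kcal/mol apart, inside the margin.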